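Look at the drawing and find the bonds you have to make: `Fc1c(F)c(F)c([N:1]=[N+:5]=[N-:9])c(F)c1F.FC(F)(F)[C:7]#[CH:2]>>Fc1c(F)c(F)c(-[n:1]2[n:5][n:9][cH:2][c:7]2C(F)(F)F)c(F)c1F`. N1-C7 and N9-C2 are the two new bonds, and nothing breaks outright. N5-N9 and C7-C2 both stay in place, each with its bond order going down. The product carries a five-membered ring, and the trifluoromethyl group stays on the carbon next to the nitrogen that holds the fluorinated aryl ring.

As drawn, from left to right, this step is a 1,3-dipolar cycloaddition of an azide to an alkyne.

So how high is the barrier? Careful, because that question hides two others. Which kind of energy do you mean, and where do you start counting? One saddle point can be quoted as several numbers, all of them correct, so let us take them in turn.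

To begin with, the level is ωB97M-V/def2-TZVP//B3LYP-D3(BJ)/def2-SVP in the gas phase and the energies are given in electronic energy, unless something else is named; a barrier is counted from the separated molecules. On that footing the calculation gives a 15.6 kcal/mol barrier in electronic energy above the separated molecules at ωB97M-V/def2-TZVP//B3LYP-D3(BJ)/def2-SVP in the gas phase.

Now let the molecules vibrate. What does the zero-point motion of the atoms do to the picture? That step brings you to a 16.4 kcal/mol barrier in electronic energy with zero-point energy above the separated molecules at ωB97M-V/def2-TZVP//B3LYP-D3(BJ)/def2-SVP in the gas phase.

What is the next rung of the ladder? The enthalpy of activation is the heat taken up at constant pressure in going from the reactants to the transition state. For this saddle point you find a 16.0 kcal/mol barrier in enthalpy above the separated molecules at ωB97M-V/def2-TZVP//B3LYP-D3(BJ)/def2-SVP in the gas phase.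

And free energy? Here the saddle point carries a 28.6 kcal/mol barrier in free energy (harmonic, 1 atm) above the separated molecules at ωB97M-V/def2-TZVP//B3LYP-D3(BJ)/def2-SVP in the gas phase.

How do you treat the low vibrational modes? The treatment named here leaves you with a 29.9 kcal/mol barrier in free energy (low modes after Grimme, 1 atm) above the separated molecules at ωB97M-V/def2-TZVP//B3LYP-D3(BJ)/def2-SVP in the gas phase.

Which standard state do you choose? Change it, and the computed value is a 28.0 kcal/mol barrier in free energy (low modes after Grimme, 1 M) above the separated molecules at ωB97M-V/def2-TZVP//B3LYP-D3(BJ)/def2-SVP in the gas phase.

So far every barrier started from the separated molecules. Is there a second place to start the count? Let the two partners meet first. Start there, and you have a 21.1 kcal/mol barrier in electronic energy above the complex of the two partners at ωB97M-V/def2-TZVP//B3LYP-D3(BJ)/def2-SVP in the gas phase.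

And the free energy from that same start, with the same treatment and standard state? It comes to a 22.5 kcal/mol barrier in free energy (low modes after Grimme, 1 M) above the complex of the two partners at ωB97M-V/def2-TZVP//B3LYP-D3(BJ)/def2-SVP in the gas phase.

Where does the step lead once the ring has closed? The path ends with a reaction energy of -68.3 kcal/mol in electronic energy between the minima at the two ends of the path at ωB97M-V/def2-TZVP//B3LYP-D3(BJ)/def2-SVP in the gas phase.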